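Which groups sit at the reacting atoms? On the diene `C/[CH:2]=[CH:6]/[CH:5]=[CH:4]/Cl` a methyl group sits on C2 and a chlorine on C4. The difluoromethyl aldehyde `FC(F)[CH:9]=[O:7]` and the 3-fluorophenyl aldehyde `Fc1cccc([CH:9]=[O:7])c1` differ in one group, the one on C9. For the difluoromethyl member the step is drawn as `C/[CH:2]=[CH:6]/[CH:5]=[CH:4]/Cl.FC(F)[CH:9]=[O:7]>>C[C@H:2]1[CH:6]=[CH:5][C@@H:4](Cl)[O:7][C@H:9]1C(F)F`. Two bonds form, C2-C9 and C4-O7, and they close a six-membered ring. C6-C5 rises to a double bond, and C2-C6, C5-C4 and C9-O7 drop to single bonds. The varied group stands directly on C9, so it sits on an atom of a new bond.

What should this change do to the barrier? The forecaster reasoned that the barrier would depend on how electrophilic the carbonyl is. The difluoromethyl group should pull electron density from C9 through its two fluorines, and it should offer no conjugation to the carbonyl. The aryl ring should conjugate with the carbonyl and dampen the electrophilicity of C9, while its single meta fluorine would add only a modest pull. The forecaster expected the lower barrier for the difluoromethyl member, and it also guessed the size of the gap.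

The level is ωB97M-V/def2-TZVP//B3LYP-D3(BJ)/def2-SVP in the gas phase, the energies are given in electronic energy and a barrier is counted from the separated molecules, unless something else is named. Concerning the order of the two members, the blind forecast that the difluoromethyl member would have the lower barrier holds: the barrier in electronic energy above the separated molecules at ωB97M-V/def2-TZVP//B3LYP-D3(BJ)/def2-SVP in the gas phase for the difluoromethyl member, 19.5 kcal/mol, is lower than that for the 3-fluorophenyl member, 24.1 kcal/mol. The blind forecast of 4.0 kcal/mol for the gap by which the difluoromethyl member would lie below the other, both barriers taken in electronic energy above the separated molecules at ωB97M-V/def2-TZVP//B3LYP-D3(BJ)/def2-SVP in the gas phase, came out 0.6 kcal/mol too small, which counts as a hit. Read from one member to the other, the barrier in electronic energy above the separated molecules at ωB97M-V/def2-TZVP//B3LYP-D3(BJ)/def2-SVP in the gas phase of the 3-fluorophenyl member lies 4.6 kcal/mol above that of the difluoromethyl member.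

What do the two transition states look like at the reacting atoms? The charges are IAO charges and the bond orders are of Wiberg's kind, in the IAO basis, at B3LYP-D3(BJ)/def2-SVP. How far have the forming bonds come, and what charge does C2 carry? The two members are about the same in the mean share of their change in bond order that the two forming bonds have made and the charge on C2, all at the transition state.

The varied group stands on C9, and the bond to ask about is C2-C9, with C4-O7 beside it. Between these two forming bonds, C2-C9 is further along than C4-O7 at the transition state of the difluoromethyl member.

How evenly do the two bonds change in each member? The synchronicity at the transition state of the difluoromethyl member, 0.71, is smaller than that at the transition state of the 3-fluorophenyl member, 0.91.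

What charge sits on the atoms of the forming bonds? Here the calculation places 0.12 e on C9 at the transition state of the difluoromethyl member and -0.02 e on C4. The second member's two carbons carry 0.14 e on C9 at the transition state of the 3-fluorophenyl member and 0.00 e on C4. At the oxygen end, the charge on O7 at the transition state of the 3-fluorophenyl member, -0.44 e, is more positive than that at the transition state of the difluoromethyl member, -0.47 e.

Where does each path end? The reaction energy in electronic energy between the separate, relaxed molecules of the two sides at ωB97M-V/def2-TZVP//B3LYP-D3(BJ)/def2-SVP in the gas phase for the 3-fluorophenyl member, -22.4 kcal/mol, is higher than that for the difluoromethyl member, -32.3 kcal/mol.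

One question remains: how do the two barriers stand at the level used for the geometries? The barrier in electronic energy above the separated molecules at B3LYP-D3(BJ)/def2-SVP in the gas phase for the 3-fluorophenyl member, 19.6 kcal/mol, is higher than that for the difluoromethyl member, 13.2 kcal/mol.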